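Let us look at what sits around the reacting atoms in this step: `CS[C:3]([O:4][C@@H:5](CC(=O)C(F)(F)F)[CH2:9]C)=[S:2]>>C/[CH:9]=[CH:5]\CC(=O)C(F)(F)F.CS[C:3](=[O:4])[SH:2]`. C5 carries O4, a methylene that leads on to a trifluoromethyl ketone, and C9. C9 carries a methyl group and H9. O4 is bonded to C3, and C3 holds S2 as a thiocarbonyl sulfur along with a methylthio group. The step drawn here, read from left to right, is a Chugaev elimination. As drawn, H9-S2 forms, and H9-C9 and C5-O4 break. C9-C5 rises to a double bond, O4-C3 rises to a double bond, and C3-S2 drops to a single bond. At the transition state, C3, O4, C5, C9, H9 and S2 form a ring of six atoms.

What would we expect from these structures alone? The forecaster reasoned that S2 would act as an internal base on H9 within one cyclic transition state. The forecaster pictured the charge separation in that ring as small. It reasoned that the inductive pull of the trifluoromethyl ketone side chain would mildly disfavor partial positive character at C5. The forecaster concluded that the step should need elevated but not extreme temperature. The forecaster reasoned that a carbon-oxygen bond and a carbon-hydrogen bond would be traded for a carbon-carbon pi bond and a sulfur-hydrogen bond. A thiocarbonyl would also be upgraded to a carbonyl in that trade. The forecaster expected the balance to be slightly uphill for a cis alkene.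

How high is the climb? We settle the convention here: what follows is electronic energy at ωB97M-V/def2-TZVP on geometries from B3LYP-D3(BJ)/def2-SVP in the gas phase, with each barrier counted from the reactant at its lowest located minimum, wherever nothing else is named. The calculation gives a 45.1 kcal/mol barrier in electronic energy above the reactant at its lowest located minimum at ωB97M-V/def2-TZVP//B3LYP-D3(BJ)/def2-SVP in the gas phase. The blind forecast of 37.0 kcal/mol for the barrier in electronic energy above the reactant at its lowest located minimum at ωB97M-V/def2-TZVP//B3LYP-D3(BJ)/def2-SVP in the gas phase turned out 8.1 kcal/mol too low.

Now the starting point of the count. The minimum at the reactant end of the path is a starting point of its own, and from it we read a 39.4 kcal/mol barrier in electronic energy above the minimum at the reactant end of the path at ωB97M-V/def2-TZVP//B3LYP-D3(BJ)/def2-SVP in the gas phase.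

Next we keep the geometries and change the level. On the geometries optimised at B3LYP-D3(BJ)/def2-SVP, the saddle point's and those of the minima on both sides, the barrier in electronic energy above the reactant at its lowest located minimum in the gas phase comes to 37.9 kcal/mol at B3LYP-D3(BJ)/def2-SVP, 40.3 kcal/mol at B3LYP/6-31G(d), 40.9 kcal/mol at PBE0-D3(BJ)/def2-TZVP and 45.1 kcal/mol at ωB97M-V/def2-TZVP. Starting from the level that made the geometries, from B3LYP-D3(BJ)/def2-SVP to B3LYP/6-31G(d)//B3LYP-D3(BJ)/def2-SVP the barrier, counted from the reactant at its lowest located minimum, rises by 2.4 kcal/mol; both barriers are in electronic energy in the gas phase. On the same footing, from B3LYP-D3(BJ)/def2-SVP to PBE0-D3(BJ)/def2-TZVP//B3LYP-D3(BJ)/def2-SVP the barrier, counted from the reactant at its lowest located minimum, rises by 3.0 kcal/mol; both barriers are in electronic energy in the gas phase.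

Where does the step lead? The path ends with a reaction energy that comes to 0.7 kcal/mol in electronic energy between the minima at the two ends of the path at ωB97M-V/def2-TZVP//B3LYP-D3(BJ)/def2-SVP in the gas phase. The geometry level gives a reaction energy that comes to 1.3 kcal/mol in electronic energy between the minima at the two ends of the path at B3LYP-D3(BJ)/def2-SVP in the gas phase. The separated products come with a reaction energy that comes to 14.1 kcal/mol in electronic energy between the separate, relaxed molecules of the two sides at ωB97M-V/def2-TZVP//B3LYP-D3(BJ)/def2-SVP in the gas phase. The blind forecast of 6.0 kcal/mol for the reaction energy in electronic energy between the separate, relaxed molecules of the two sides at ωB97M-V/def2-TZVP//B3LYP-D3(BJ)/def2-SVP in the gas phase turned out 8.1 kcal/mol too low.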